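The bonds to be broken in `c1cncc(-c2ccc([C:4]3=[CH:9][C:8](=[O:6])[C:7](=[O:5])[O:10]3)cc2)c1>>c1cncc(-c2ccc([C:4]([CH:9]=[C:8]=[O:6])=[O:10])cc2)c1.[C-:7]#[O+:5]` are O10-C7 and C7-C8, and the drawing marks no bond forming between atoms that stand unbonded in the reactant. The step drawn here, read from left to right, is a loss of carbon monoxide from a furan-2,3-dione to an alpha-oxoketene.

The reactant holds a five-membered ring with one oxygen atom and two adjacent carbonyl groups. In that ring, O10 is bonded to C4 and C7, C7 carries O5 as its carbonyl oxygen, C8 carries O6 in the same way, and C4 and C9 share a double bond. C9 bears one hydrogen. C4 bears a benzene ring, and the position para to C4 on that benzene ring carries a pyridine ring, attached through a carbon beta to the pyridine nitrogen.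

The product side holds two molecules. One is carbon monoxide, made up of C7 and O5 alone, drawn with a triple bond between them, a formal negative charge on C7 and a formal positive charge on O5. The other is the open chain of C4, C9 and C8 with its aromatic substituents. O10-C4 rises to a double bond, the ketone carbonyl of this molecule. C9-C4 drops to a single bond. C8-C9 rises to a double bond. In the ketene unit, C8 has double bonds to both C9 and O6 and carries no other substituent.

Both levels are run on one set of geometries, from B3LYP-D3(BJ)/def2-SVP; each reaction energy is taken between the separate, relaxed molecules of the two sides; electronic energies in the gas phase are used throughout. At B3LYP/def2-SVP this step's reaction energy is 19.6 kcal/mol; at B3LYP-D3(BJ)/def2-SVP it is 22.6 kcal/mol: a shift of +3.0 kcal/mol. Among the 350 steps counted for this class, the median shift is +3.0 kcal/mol, with eight of ten between +2.6 kcal/mol and +3.2 kcal/mol; among those counted, this step lies inside that span. As to a further step of the class, the estimate of the reaction energy at B3LYP-D3(BJ)/def2-SVP is the value at B3LYP/def2-SVP plus 3.0 kcal/mol, give or take 0.4 kcal/mol, that span's farthest reach from its median; that margin is on the change of level alone. Worked on this step, 19.6 kcal/mol plus 3.0 kcal/mol makes 22.6 kcal/mol: the value at B3LYP-D3(BJ)/def2-SVP, to the tenth. This step's reaction energy is better taken from ωB97M-V/def2-TZVP, which on the same geometries gives +14.4 kcal/mol.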